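A: On seeing `C=[C:2]1[C:5](=O)[CH:8]1[OH:4]` next to `C=[C:2]=[CH:8][C:5](=O)[OH:4]`, the forecaster thought of a hydroxyl group wandering across a three-membered ring while that ring opens. O4 starts on C8 and ends on C5.

B: Let me read the drawn structures for myself. The ring holds C2, C5 and C8. C2 bears the exocyclic methylene group, C5 is the carbonyl carbon, C8 carries the hydroxyl group. In the product C5 is the carbon of a carboxylic acid, and C2 sits in the middle of an allene.

A: Yes. C5-O4 forms, C5-C2 breaks, C8-O4 breaks. C8-C2 rises to a double bond.

B: How did the forecaster picture the saddle point?

A: The forecaster pictured O4 bridging C5 and C8, with a lone pair of the oxygen reaching toward the carbonyl carbon. It reasoned that such bridging would need both carbon-oxygen distances to be intermediate. The forecaster argued that a reaction releasing this much energy should not have a late transition state. Weighing the two, it expected a central one.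

B: And the height of the climb?

A: The forecaster reasoned that a carbon-oxygen bond would have to be substantially broken with no solvent or base to help. It also thought that C5 would have to give up C2 while still carrying the carbonyl oxygen. Against that, it expected the bridging by oxygen to ease the passage. The barrier it settled on should, in the forecaster's view, be felt yet remain passable.

B: Then to the optimised structure. Where is O4 relative to the carbon it is heading for?

A: The reacting atoms form a ring of four atoms at the saddle point, and the geometry there has C5-O4 at 2.15 Å at the transition state. For that distance, the forecast of 1.95 Å for C5-O4 was 0.20 Å too short. The destination of this bond is C5-O4 at 1.35 Å at the product end of the path.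

B: And the bond that O4 is leaving?

A: It starts as C8-O4 at 1.39 Å at the reactant end of the path. The saddle point shows C8-O4 at 1.73 Å at the transition state. The forecast of 1.85 Å for C8-O4 was 0.12 Å too long, which counts as a hit.

B: What about the ring bond?

A: The calculation finds C5-C2 at 1.44 Å at the reactant end of the path and then C5-C2 at 2.21 Å at the transition state.

B: Lengths of different kinds of bond are awkward to set side by side. Is there a common measure?

A: Bond orders; the bond orders are of Wiberg's kind, in the IAO basis and the charges are IAO charges, at B3LYP-D3(BJ)/def2-SVP. On that measure, C5-C2 has covered 85% of the way to its product bond order at the transition state, while C8-O4 has covered 50% of the way to its product bond order. For the new bond, C5-O4 has covered 13% of the way to its product bond order.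

B: Which order does that give along the path?

A: Along the path C8-O4 lags behind C5-C2, and along the path C5-O4 lags behind C8-O4. Still, along the path the bonds change in one stage.

B: Which stretch carries the imaginary mode?

A: The mode has a single imaginary frequency of 550i cm-1, and C8-O4 makes up 74% of the stretching of the three forming and breaking bonds in the imaginary mode.

B: Does C5 show anything in its charge while it is bound so thinly on two sides?

A: The computed charges are 0.35 e on C5 at the reactant end of the path and 0.57 e on C5 at the transition state. For the oxygen they are -0.51 e on O4 at the reactant end of the path and -0.65 e on O4 at the transition state.

B: Averaged over the bonds, where does the saddle point lie?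

A: The three forming and breaking bonds have made 50% of their change in bond order on average. On its position along the path, the blind forecast that the transition state would be central holds: the saddle point is central.

B: That leaves the energies. What is the convention?

A: Here barriers are counted from the minimum at the reactant end of the path; unless something else is named they are given in electronic energy, in the gas phase, at ωB97M-V/def2-TZVP//B3LYP-D3(BJ)/def2-SVP. The two ends of the path are linked by a reaction energy of -47.6 kcal/mol in electronic energy between the minima at the two ends of the path at ωB97M-V/def2-TZVP//B3LYP-D3(BJ)/def2-SVP in the gas phase.

B: And the climb out of the reactant minimum?

A: The calculation gives a barrier of 53.5 kcal/mol in electronic energy above the minimum at the reactant end of the path at ωB97M-V/def2-TZVP//B3LYP-D3(BJ)/def2-SVP in the gas phase. Set against that value, the blind forecast of 33.0 kcal/mol for the barrier in electronic energy above the minimum at the reactant end of the path at ωB97M-V/def2-TZVP//B3LYP-D3(BJ)/def2-SVP in the gas phase was 20.5 kcal/mol too low.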